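`Cc1[c:4]([NH:5][C:2]([CH2:3][C@@H]2NCCC2)=[O:6])c[nH]c1/C=C1/c2cc(ccc2NC1=O)F`

We start with the neighbours. Carbonyl carbon C2 carries oxygen O6 and methylene C3, and C3 leads to a pyrrolidine ring. Nitrogen N5 carries H5 and pyrrole carbon C4, with a methyl group on the adjacent ring carbon. We put the whole molecule on the board: `Cc1[c:4]([NH:5][C:2]([CH2:3][C@@H]2NCCC2)=[O:6])c[nH]c1/C=C1/c2cc(ccc2NC1=O)F`. The bond we watch is C2-N5. What happens here is a rotation about the carbon-nitrogen bond of an N-aryl amide. We mark the two ends of the turn on the drawing. C4 and H5 trade places: C4 is on the side of O6 in the starting form, H5 in the final form. Both geometries and energies were computed with OrbMol v2 (a neural network potential).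

The forecaster began from the usual amide arrangement, taking the end point as the less favoured form, with the ring opposite O6. Turning the bond, the forecaster reasoned, takes the nitrogen lone pair out of conjugation with the carbonyl, and a simple secondary amide pays dearly for that in the gas phase. Here the forecaster saw that lone pair already partly shared with the electron-rich pyrrole ring, saw the neighbouring methyl group tilting that ring, and judged that weakened amide resonance and some ring conjugation at the saddle would each trim the barrier. Against that, the forecaster suspected a hydrogen bond from H5 to the pyrrolidine nitrogen in the starting structure, a contact strained or lost on twisting, which would add a little back. With nothing around the molecule to stabilise the polar ground state, the barrier was judged to stay moderate. At the saddle, the forecaster pictured the nitrogen going pyramidal and C2-N5 losing its partial double character, stretching toward a single bond between a carbonyl carbon and an amine nitrogen.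

Now we turn to the calculation. Gas-phase electronic energy is meant, measured from the starting form. The path from the starting form crosses a barrier of 17.5 kcal/mol. The path began from a single starting conformer. The guess of 17.5 kcal/mol for the barrier met the computed value. The end minus the start comes to 0.2 kcal/mol, and the two count as level. The potential approximates ωB97M-V in def2-TZVPD.

Next we read the geometry along the path. At the top of the barrier C2-N5 measures 1.45 Å; it is 1.36 Å in the starting form and 1.37 Å in the final form. The guess for the axis at the transition state, 1.44 Å, was 0.01 Å too short. The angle sum at N5 moves from 360° through about 335° at the top of the barrier to 359°. C2-O6 moves from 1.22 Å through 1.20 Å at the top of the barrier to 1.22 Å. In the starting form C2-C3 is 1.52 Å, at the top of the barrier 1.50 Å, in the final form 1.51 Å. In the starting form the torsion O6-C2-N5-H5 is about 180°, at the top of the barrier 65°, in the final form about 0°. The torsion O6-C2-N5-C4 reads -59° at the top of the barrier, against about 0° in the starting form and about 175° in the final form. At the top of the barrier C4 and H5 straddle the carbonyl plane and lean toward O6. A turn about C4-N5 comes with the motion. Just one of the two paths over the top was computed.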